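`Fc1c(F)c(F)c([C:4]#[CH:9])c(F)c1F.C[B:7](Cl)[Cl:3]`

The bonds that change are C4-B7, C9-Cl3 and B7-Cl3, and the drawing on the board is `Fc1c(F)c(F)c([C:4]#[CH:9])c(F)c1F.C[B:7](Cl)[Cl:3]>>C[B:7](Cl)/[C:4](c1c(F)c(F)c(F)c(F)c1F)=[CH:9]\[Cl:3]`. C4-B7 and C9-Cl3 form; B7-Cl3 breaks. As drawn, from left to right, this step is a haloboration of an alkyne, boron and the halogen adding to one side over four centres. Partner A is `[CH:9]#[C:4]c1c(F)c(F)c(F)c(F)c1F`, which bears C4 and C9, and partner B is `C[B:7](Cl)[Cl:3]`, which bears Cl3 and B7.

Let us read the drawing slowly. C4 carries a benzene ring with five fluorines, and C9 carries one hydrogen. The triple bond between them on the left is drawn double on the right. B7 keeps its methyl group and its second chlorine. Cl3 starts on B7 and ends on C9. That leaves us with several questions on the board. Do these bonds change in one stage or in more? How long are they at the saddle point, and how far has each come? Which partner gives electrons, and what does it cost to bend each partner into shape?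

We take the path itself to begin with. Along the path the bonds change in one stage. The optimised structure has 1.75 Å for C4-B7 and 2.38 Å for C9-Cl3 and 1.97 Å for B7-Cl3 at the transition state. Before we compare progress, we fix our terms: by bond order is meant the Wiberg bond order in the IAO basis, by charge the IAO charge, at B3LYP-D3(BJ)/def2-SVP. Taking the bonds in turn, C4-B7 stands at 59% of its change in bond order at the transition state, C9-Cl3 stands at 27% of its change in bond order, and B7-Cl3 stands at 37% of its change in bond order. How do the two bonds at Cl3 relate to each other? Along the path C9-Cl3 and B7-Cl3 change together. Where does this put the saddle point between the two ends? The three forming and breaking bonds have made 41% of their change in bond order on average at the transition state, and this is a central transition state.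

Now the electrons. Partner A has given up 0.22 e of charge at the transition state, and partner B has taken up 0.22 e of charge at the transition state. On the migrating chlorine we see Cl3 with a charge of -0.07 e at the reactant end of the path and then Cl3 with a charge of -0.16 e at the transition state. And the frontier orbitals? The gap from the HOMO of partner B to the LUMO of partner A at B3LYP-D3(BJ)/def2-SVP, 6.6 eV, is larger than the gap from the HOMO of partner A to the LUMO of partner B at B3LYP-D3(BJ)/def2-SVP, 6.0 eV.

We can turn to energies. What follows is electronic energy at ωB97M-V/def2-TZVP on geometries from B3LYP-D3(BJ)/def2-SVP in the gas phase, with each barrier counted from the complex of the two partners, wherever nothing else is named. What does it cost to bend each partner into its shape at the saddle point? The electronic distortion energy of partner A at B3LYP-D3(BJ)/def2-SVP in the gas phase, 14.9 kcal/mol, is smaller than that of partner B, 25.5 kcal/mol. Against that cost stands an electronic interaction energy of -20.1 kcal/mol between the two distorted partners at the transition state at B3LYP-D3(BJ)/def2-SVP in the gas phase. How high is the climb from the complex? The calculation gives a 28.4 kcal/mol barrier in electronic energy above the complex of the two partners at ωB97M-V/def2-TZVP//B3LYP-D3(BJ)/def2-SVP in the gas phase. Where does the step end? It closes with a reaction energy that comes to -10.6 kcal/mol in electronic energy between the minima at the two ends of the path at ωB97M-V/def2-TZVP//B3LYP-D3(BJ)/def2-SVP in the gas phase.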